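`COC(OC)/[C:5](C)=[S+:3]/[O-:8].CC(=O)[C:4]#[CH:7]`

What is the barrier of this step, and how far does its value depend on the level of theory?

The structures as drawn put a methyl group and a dimethoxymethyl group on C5, which is double-bonded to S3. S3 carries the formal positive charge and O8 the formal negative charge. On the other partner, an acetyl group sits on C4, which is triple-bonded to the terminal carbon C7. The step as drawn is `COC(OC)/[C:5](C)=[S+:3]/[O-:8].CC(=O)[C:4]#[CH:7]>>COC(OC)[C@@:5]1(C)[S:3][O:8][CH:7]=[C:4]1C(C)=O`. As drawn, from left to right, this step is a 1,3-dipolar cycloaddition of a sulfine (a thiocarbonyl oxide) to an alkyne. The new bonds are C5-C4 and O8-C7. C5-S3 drops to a single bond, and C4-C7 drops to a double bond. The product holds a five-membered ring of C5, S3, O8, C7 and C4.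

The forecaster reasoned that a sulfine would be a soft, reactive dipole with a small frontier gap. It reasoned that the alkyne would be strongly activated, and that the electronic match would be good. The barrier should then lie below that of a plain alkene or an unactivated dipole. The forecaster reasoned that bond formation at C5 would pay a price at the new quaternary stereocentre. It judged that these two effects would partly offset each other. For the energy of the whole step, the forecaster reasoned that two new single bonds would replace two pi bonds. It thought that the loss of charge separation would help. It expected the ring sulfur-oxygen bond to be weak, and it expected a cost from eclipsing in the ring and from the substituents at C5. A ring double bond conjugated with the acetyl group should give some energy back. The forecaster concluded that the step would be clearly downhill.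

The level is ωB97M-V/def2-TZVP//B3LYP-D3(BJ)/def2-SVP in the gas phase and the energies are given in electronic energy, unless something else is named; a barrier is counted from the separated molecules. For this saddle point, the calculation gives a barrier in electronic energy above the separated molecules at ωB97M-V/def2-TZVP//B3LYP-D3(BJ)/def2-SVP in the gas phase that comes to 17.4 kcal/mol. The blind forecast of 17.0 kcal/mol for the barrier in electronic energy above the separated molecules at ωB97M-V/def2-TZVP//B3LYP-D3(BJ)/def2-SVP in the gas phase lies 0.4 kcal/mol under the calculated value and counts as a hit.

The same geometries can now go through the other levels. The barrier in electronic energy above the separated molecules in the gas phase, always with the saddle point and the minima on both sides as optimised at B3LYP-D3(BJ)/def2-SVP, comes to 4.2 kcal/mol at B3LYP-D3(BJ)/def2-SVP, 3.7 kcal/mol at PBE0-D3(BJ)/def2-SVP, 14.4 kcal/mol at ωB97X-D/6-311+G(d,p), 19.9 kcal/mol at ωB97X-D/def2-TZVP and 17.4 kcal/mol at ωB97M-V/def2-TZVP. Taking that row entry by entry, set against B3LYP-D3(BJ)/def2-SVP, PBE0-D3(BJ)/def2-SVP//B3LYP-D3(BJ)/def2-SVP moves the barrier, counted from the separated molecules, by 0.5 kcal/mol, which counts as about the same, both in electronic energy in the gas phase. Next along the row, set against B3LYP-D3(BJ)/def2-SVP, ωB97X-D/6-311+G(d,p)//B3LYP-D3(BJ)/def2-SVP raises the barrier, counted from the separated molecules, by 10.2 kcal/mol, both in electronic energy in the gas phase. One entry on, set against B3LYP-D3(BJ)/def2-SVP, ωB97X-D/def2-TZVP//B3LYP-D3(BJ)/def2-SVP raises the barrier, counted from the separated molecules, by 15.7 kcal/mol, both in electronic energy in the gas phase.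

The last question is where the step leads. The path has a reaction energy of -58.2 kcal/mol in electronic energy between the minima at the two ends of the path at B3LYP-D3(BJ)/def2-SVP in the gas phase. The path also has a reaction energy of -49.1 kcal/mol in electronic energy between the minima at the two ends of the path at ωB97M-V/def2-TZVP//B3LYP-D3(BJ)/def2-SVP in the gas phase. The overall step has a reaction energy of -58.3 kcal/mol in electronic energy between the separate, relaxed molecules of the two sides at ωB97M-V/def2-TZVP//B3LYP-D3(BJ)/def2-SVP in the gas phase. The blind forecast of -30.0 kcal/mol for the reaction energy in electronic energy between the separate, relaxed molecules of the two sides at ωB97M-V/def2-TZVP//B3LYP-D3(BJ)/def2-SVP in the gas phase lies 28.3 kcal/mol over the calculated value.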